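`C/[CH:5]=[N+:8](/C)[O-:1].c1ccc([N:3]=[C:7]=[S:6])cc1`

What exactly is "the barrier" of this step, when one saddle point seems to carry so many numbers?

Start with the two molecules. In the first, C5 carries a methyl group and a hydrogen and is double-bonded to N8; N8 carries a second methyl group and the oxygen O1, and it bears the positive charge while O1 bears the negative one. In the second, C7 sits between S6 and N3, double-bonded to each, and a phenyl group sits on N3. Here is the step as drawn: `C/[CH:5]=[N+:8](/C)[O-:1].c1ccc([N:3]=[C:7]=[S:6])cc1>>C[C@H:5]1[N:8](C)[O:1]/[C:7](=[N:3]\c2ccccc2)[S:6]1`.

The step drawn here, read from left to right, is a 1,3-dipolar cycloaddition of a nitrone to an isothiocyanate. This way round at the carbon-sulfur double bond is one of several ways in which these two partners could add: at either double bond of the isothiocyanate group, and either way round at each; calculation alone does not settle which way such partners take in an experiment.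

In the drawing, C5-S6 forms and O1-C7 forms, C5-N8 drops to a single bond and S6-C7 drops to a single bond. Two new bonds close a ring that holds C5, N8, O1, C7 and S6.

So the questions are these. How high does the saddle point stand above the two molecules? How does that height move from one kind of energy to the next, from one level of theory to another, and from one medium to another?

Every answer needs a convention first: unless the sentence names something else, read every energy as electronic energy at ωB97M-V/def2-TZVP on geometries from B3LYP-D3(BJ)/def2-SVP in the gas phase and every barrier as measured from the separated molecules. On that convention the calculation gives an 11.0 kcal/mol barrier at ωB97M-V/def2-TZVP//B3LYP-D3(BJ)/def2-SVP in the gas phase, in electronic energy, above the separated molecules.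

Now walk through the kinds of energy. Zero-point energy is the vibrational energy a molecule keeps even in its lowest vibrational state. With it included, the step has a 12.1 kcal/mol barrier at ωB97M-V/def2-TZVP//B3LYP-D3(BJ)/def2-SVP in the gas phase, in electronic energy with zero-point energy, above the separated molecules. Enthalpy gives an 11.5 kcal/mol barrier at ωB97M-V/def2-TZVP//B3LYP-D3(BJ)/def2-SVP in the gas phase, in enthalpy, above the separated molecules. Free energy in the harmonic treatment gives a 25.4 kcal/mol barrier at ωB97M-V/def2-TZVP//B3LYP-D3(BJ)/def2-SVP in the gas phase, in free energy (harmonic, 1 atm), above the separated molecules. The low modes after Grimme give a 25.9 kcal/mol barrier at ωB97M-V/def2-TZVP//B3LYP-D3(BJ)/def2-SVP in the gas phase, in free energy (low modes after Grimme, 1 atm), above the separated molecules. Switching the standard state brings a 23.5 kcal/mol barrier at ωB97M-V/def2-TZVP//B3LYP-D3(BJ)/def2-SVP in the gas phase, in free energy (harmonic, 1 M), above the separated molecules. With the Grimme low modes, the same switch brings a 24.1 kcal/mol barrier at ωB97M-V/def2-TZVP//B3LYP-D3(BJ)/def2-SVP in the gas phase, in free energy (low modes after Grimme, 1 M), above the separated molecules.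

Next, keep the geometries and change the method. One set of structures, the saddle point and the minima on both sides as optimised at B3LYP-D3(BJ)/def2-SVP, gives a barrier in electronic energy above the separated molecules in the gas phase of 8.0 kcal/mol at B3LYP-D3(BJ)/def2-SVP, 7.4 kcal/mol at B3LYP-D3(BJ)/6-31G(d), 6.4 kcal/mol at PBE0-D3(BJ)/def2-SVP, 15.7 kcal/mol at ωB97X-D/def2-TZVP and 11.0 kcal/mol at ωB97M-V/def2-TZVP. Set against the level of the geometries, in electronic energy in the gas phase, the change from B3LYP-D3(BJ)/def2-SVP to B3LYP-D3(BJ)/6-31G(d)//B3LYP-D3(BJ)/def2-SVP moves the barrier, counted from the separated molecules, by 0.6 kcal/mol: the two values count as about the same. Next, in electronic energy in the gas phase, the change from B3LYP-D3(BJ)/def2-SVP to PBE0-D3(BJ)/def2-SVP//B3LYP-D3(BJ)/def2-SVP lowers the barrier, counted from the separated molecules, by 1.6 kcal/mol. And in electronic energy in the gas phase, the change from B3LYP-D3(BJ)/def2-SVP to ωB97X-D/def2-TZVP//B3LYP-D3(BJ)/def2-SVP raises the barrier, counted from the separated molecules, by 7.7 kcal/mol.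

Last comes the medium. For acetonitrile, at B3LYP-D3(BJ)/def2-SVP, in electronic energy, a conductor-like polarizable continuum model of acetonitrile in place of the gas phase moves the barrier, counted from the separated molecules, by 0.6 kcal/mol: the two values count as about the same, and at B3LYP-D3(BJ)/def2-SVP, in electronic energy, the SMD (solvation model based on density) continuum model of acetonitrile in place of the gas phase moves the barrier, counted from the separated molecules, by 0.6 kcal/mol: the two values count as about the same. For toluene, at B3LYP-D3(BJ)/def2-SVP, in electronic energy, a conductor-like polarizable continuum model of toluene in place of the gas phase moves the barrier, counted from the separated molecules, by 0.4 kcal/mol: the two values count as about the same, and at B3LYP-D3(BJ)/def2-SVP, in electronic energy, the SMD (solvation model based on density) continuum model of toluene in place of the gas phase moves the barrier, counted from the separated molecules, by 0.8 kcal/mol: the two values count as about the same.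

Where does the step lead? The path ends with a reaction energy of -2.8 kcal/mol at B3LYP-D3(BJ)/def2-SVP in the gas phase, in electronic energy, between the minima at the two ends of the path. The step has a reaction energy of -11.1 kcal/mol at ωB97M-V/def2-TZVP//B3LYP-D3(BJ)/def2-SVP in the gas phase, in electronic energy, between the minima at the two ends of the path.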